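How high is the barrier for this step? You will get the figure at the end, once you have walked through the drawing.

`c1ccc(CCCCC[C:6](c2nc3ccccc3[nH:5]2)=[O:7])cc1.[IrH+:3]<-1<-2<-3<-4<-5(<-[c]6(C)[c]5(C)[c-]4(C)[c]2(C)[c]36C)[N:8](S(C)(=O)=O)CC[NH2:1]1>>c1ccc(CCCCC[C@@H:6](c2nc3ccccc3[nH:5]2)[OH:7])cc1.[Ir+:3]<-1<-2<-3<-45(<-[c]6([c]1(C)[c]2(C)[c-]4([c]63C)C)C)[N:8](S(=O)(C)=O)CC[NH:1]5`

The origin of both energies and geometries is a neural network potential named OrbMol v2. Start on the metal side and ask what sits on Ir3. In the starting complex Ir3 carries pentamethylcyclopentadienyl and a mesylated ethylenediamine. How do you read the way that ring and that amine are attached? Arrows mark atoms through which ligands lend electrons to the metal, and neighbouring carbons with arrows are held side-on as one unit. Look at the diamine next: the sulfonyl-bearing nitrogen N8 is bonded to Ir3, and the amine nitrogen N1 carries H1. Ir3 also carries the hydrogen H3. What about the overall charge? The charges drawn on the metal and on its ring cancel, and the complex is neutral.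

Now turn to the other partner. Its carbonyl group is C6 with O7, and C6 is bonded to a benzimidazole ring and to a chain of methylene groups ending in a phenyl ring. The benzimidazole holds H5 on a ring nitrogen. What happens to these atoms? As drawn, the step is a transfer of two hydrogens, one from iridium and one from nitrogen, to a carbonyl group. Which bonds are involved? In the drawing C6-H3 and O7-H1 form while Ir3-H3 and N1-H1 break. Do the partners separate? The two molecules lie together as one complex at the start and at the end.

The drawing leaves questions open. How far along is each hydrogen at the saddle point? Does the rest of the frame shift with them? What does H5 do meanwhile? Let the lengths answer.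

Follow H3 first. In the reactant form Ir3-H3 is 1.59 Å, at the saddle point 1.95 Å; at the transition state C6-H3 is 1.22 Å, in the product form 1.10 Å. Now follow H1. N1-H1 runs from 1.02 Å in the reactant form to 1.13 Å at the saddle point; O7-H1 is 0.98 Å in the product form. No length is given for O7-H1 in the transition structure, where the method is less sure. Do they travel in step? The hydride still bridges metal and carbon at the saddle point, nearer to carbon, while the proton is on the move. What does the carbonyl group do? At the transition state O7-C6 stands at 1.33 Å; it is 1.22 Å in the reactant form and 1.41 Å in the product form. And the nitrogens on the metal? Ir3-N1 passes from 2.14 Å through 2.11 Å at the transition state to 1.99 Å; Ir3-N8 comes to 2.10 Å at the transition state, against 2.17 Å in the reactant form and 2.03 Å in the product form. How straight are the paths of the hydrogens? The angle Ir3-H3-C6 measures 147° at the transition state, and the angle N1-H1-O7 measures 162° in the transition structure. And H5? The contact H5···N8 reads 2.2 Å at the saddle point, against 2.0 Å in the reactant form and 2.3 Å in the product form.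

Now for the energies. OrbMol v2 approximates ωB97M-V/def2-TZVPD, and a small network trained at that level on similar steps corrected its electronic energies. The electronic energies hold no zero-point energy, while a hydrogen moves in this step. Barriers are counted from the first minimum, in gas-phase electronic energy. Here, then, is your answer: the step takes a climb of 24.5 kcal/mol to the saddle point. The start is one located arrangement of the partners, in one conformer, which need not be the lowest. Counted from the start, the final form is 2.0 kcal/mol higher, which leaves a return barrier of 22.5 kcal/mol.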